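How high is the barrier when this bromophenyl ether rearranges, and how far does that figure shift from one setting to another?

Start from the drawing, `Brc1ccc([C:9]([CH2:3][O:8][CH:5]=[CH2:7])=[CH2:2])cc1>>Brc1ccc([C:9](=[CH2:3])[CH2:2][CH2:7][CH:5]=[O:8])cc1`, and read off what sits where. C9 carries the bromophenyl group, with the bromine para to C9 on that benzene ring. C9 also holds a double bond to the methylene end C2 and a single bond to C3, a methylene group. C3 is bonded to O8, the ether oxygen, and O8 is bonded to C5, which bears one hydrogen. C5 holds a double bond to C7, the methylene end of the vinyl group. Reading along the chain, C2, C9, C3, O8, C5 and C7 are six atoms in a row, with a double bond at each end and the carbon-oxygen single bond O8-C3 in the middle.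

Now compare the two sides of the arrow. The two ends of the chain, C2 and C7, are joined in the product: C7-C2 forms. The middle of the chain comes apart: O8-C3 breaks. C5 and O8 become the aldehyde group, and C3 becomes the new methylene end on C9. The bromophenyl group stays on C9 throughout, and the product chain runs from C9 through C2 and C7 to C5. All six bond changes belong to the same step, and at its saddle point the reacting atoms form a ring of six atoms, a chair.

No structure was relaxed in a solvent: each number there rests on single points at the gas-phase geometries and is set against the gas phase; energies are electronic, at B3LYP-D3(BJ)/def2-SVP, the barrier counted from the minimum at the reactant end of the path; 0.5 kcal/mol or less counts as about the same. The calculation finds a barrier of 26.8 kcal/mol in the gas phase. In acetonitrile the conductor-like model lowers the barrier by 1.0 kcal/mol and SMD lowers it by 1.2 kcal/mol. In toluene the conductor-like model lowers the barrier by 0.5 kcal/mol and SMD lowers it by 1.0 kcal/mol: the first counts as about the same as in the gas phase. Between the two solvents in the conductor-like model the barrier differs by 0.5 kcal/mol, which counts as about the same. The charges are IAO charges. The labelled atoms are the five carbons C2, C3, C5, C7 and C9 and the oxygen O8; at them C7-C2 forms, O8-C3 breaks, C5-O8 rises to a double bond, C3-C9 rises to a double bond, C7-C5 drops to a single bond and C9-C2 drops to a single bond. The labelled atoms bear 0.11 e more charge, whatever its sign, at the transition state than at the reactant end of the path. Take 100 steps computed alike whose labelled atoms bear over 0.10 e more charge, signs aside, at the transition state: acetonitrile in the conductor-like model lowers the barrier in 64 of them, leaves it about the same in 21 and raises it in 15; this step is among the 64 with the lower barrier; in SMD acetonitrile lowers this step's barrier.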